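Start with what sits where. In `ClC=[C:2]=[O:1]` the chlorine is on the end carbon, that carbon is double-bonded to C2, the central ketene carbon, and C2 carries O1. In `CO[CH:5]=[C:8]=O` the methoxy group sits directly on C5, alongside one hydrogen, and C5 is double-bonded to C8, the central carbon of this second ketene, which holds its own oxygen. So the chlorine stands one atom away from a reacting carbon, while the methoxy oxygen stands right on one. Neither partner carries a formal charge, and the product carries none either.

The whole step is drawn as `ClC=[C:2]=[O:1].CO[CH:5]=[C:8]=O>>CO[C@@H:5]1/[C:2](=C/Cl)[O:1][C:8]1=O`. The product holds a four-membered ring. Its members are C5, C2, O1 and C8. The methoxy group stays on C5, which now has four different neighbours: hydrogen, the methoxy oxygen, C2 and C8. The chlorine-bearing carbon stays double-bonded to C2, now outside the ring, and C8 keeps its own oxygen as a carbonyl.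

As a bookkeeping job, this is plain enough. The chloro partner uses its carbon-oxygen double bond and the methoxy partner uses its carbon-carbon double bond. Two bonds form: the new bond C5-C2 and the new bond C8-O1. C5-C8 drops to a single bond, and C2-O1 drops to a single bond.

As drawn, from left to right, this step is a [2+2] cycloaddition of two ketenes to a 4-alkylidene beta-lactone (the diketene type).

What I cannot read off the drawing is how the step runs. Where along the path does the transition state lie? How high is it? Do the two new bonds form as a pair, or one after the other?

Two conventions come in here. For the energies, barriers are counted from the complex of the two partners; unless something else is named they are given in electronic energy, in the gas phase, at B3LYP-D3(BJ)/def2-SVP. For the bonds, the bond orders are of Wiberg's kind, in the IAO basis.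

Now the path, from the reactant end. The things to watch are the two new bonds, C5-C2 and C8-O1, each with its length and bond order.

2% into the stretch of the path in which the bonds change, the electronic energy at B3LYP-D3(BJ)/def2-SVP in the gas phase stands at 5.5 kcal/mol above the complex of the two partners; C5-C2 is 2.46 Å long (bond order 0.09), C8-O1 is 2.78 Å long (0.02).

Next comes the top of the climb, and the question of where it lies. The transition state comes at 33% of the stretch of the path in which the bonds change, and judged by how far the bond changes have come, the transition state is early.

How high is that point? The calculation gives a barrier of 12.4 kcal/mol in electronic energy above the complex of the two partners at B3LYP-D3(BJ)/def2-SVP in the gas phase. Beside it stands a barrier of 12.4 kcal/mol in electronic energy above the complex of the two partners at ωB97M-V/def2-TZVP//B3LYP-D3(BJ)/def2-SVP in the gas phase.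

Now back to the pair of new bonds and the question of their order. Along the path C8-O1 lags behind C5-C2. Each bond has its own place on the path: C5-C2 is half changed at 37% of the stretch of the path in which the bonds change, and C8-O1 is half changed at 68% of that stretch.

Past the top, the same two bonds are the place to look again, along with the energy of the molecule there.

49% into the stretch of the path in which the bonds change, the electronic energy at B3LYP-D3(BJ)/def2-SVP in the gas phase stands at 6.4 kcal/mol above the complex of the two partners; C5-C2 is 1.69 Å long (bond order 0.71), C8-O1 is 2.25 Å long (0.26).

At 49% of that stretch the path is not yet at its end: the energy there lies 43.7 kcal/mol above the minimum at the product end of the path. The step as a whole has a reaction energy in electronic energy between the minima at the two ends of the path at B3LYP-D3(BJ)/def2-SVP in the gas phase that comes to -37.3 kcal/mol.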